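Bonds to make and break in `COc1ccc([C:5]#[N+:6][N-:8][C:7](OC)=[O:2])cc1>>COc1ccc(-[c:5]2[o:2][c:7](OC)[n:8][n:6]2)cc1`: C5-O2 forms, and the other changes are changes of order between atoms that stay bonded.

The step drawn here, read from left to right, is a ring closure of an N-acyl nitrile imine to a 1,3,4-oxadiazole.

The ring closes through the carbonyl oxygen of the alkoxycarbonyl group on nitrogen, not through that group's alkoxy oxygen.

Now the reactant, atom by atom. A para-methoxyphenyl group stands on C5, and C5 is triple-bonded to N6. N6 carries the formal plus charge and is bonded to N8, which carries the formal minus charge. N8 is bonded to C7, the carbonyl carbon of a methyl ester group on nitrogen; C7 is double-bonded to O2 and single-bonded to a methoxy oxygen. The open chain of the reacting atoms runs C5, N6, N8, C7, O2, with C5 at one end and O2 at the other. Reactant and product hold the same atoms: nothing enters and nothing leaves.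

The product is a neutral five-membered ring. In it, O2 stands between C5 and C7, N6 is bonded to C5, N8 is bonded to C7, and the two nitrogens are bonded to each other. O2 starts with C7 as its one neighbour and ends with two carbon neighbours. C5 starts with two neighbours and ends with three. In a Kekulé drawing of the product, C5-N6 drops from a triple to a double bond, C7-O2 drops to a single bond, and N8-C7 rises to a double bond. The formal charges on N6 and N8 are absent from that drawing.

The zero of every barrier is the reactant at its lowest located minimum; every structure stays as optimised in the gas phase; a solvent model changes the energy alone; one level serves throughout, B3LYP-D3(BJ)/def2-SVP, and the energies are electronic.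

This step's barrier stands at 11.2 kcal/mol in the gas phase and at 11.7 kcal/mol in a conductor-like polarizable continuum model of toluene: a change of +0.5 kcal/mol.

Taking the 134 counted steps of the class together, the same change of medium shifts the barrier by +0.8 kcal/mol in the median, and by +0.3 kcal/mol to +1.0 kcal/mol in eight of ten; this step belongs to those counted and lies within that span.

Should a further step of the class come up, to get the barrier in the conductor-like model of toluene, add 0.8 kcal/mol to the one in the gas phase, plus or minus 0.5 kcal/mol (so far does the span reach from its median); what the margin covers is the shift's spread among the counted steps, not a model's error; more than half of the median shift is margin here (0.5 kcal/mol of 0.8 kcal/mol): the direction carries to a further step, the size much less so.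

For the step at hand, 11.2 kcal/mol plus 0.8 kcal/mol gives 12.0 kcal/mol; the calculation in the conductor-like model of toluene gives 11.7 kcal/mol; the gap, 0.3 kcal/mol, lies inside the margin; without the 0.8 kcal/mol of the rule the gap is 0.5 kcal/mol.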